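In `CC[C:2](=[O:3])[N-:9][N+:6]#[C:5]c1ccccc1>>CC[c:2]1[o:3][c:5](-c2ccccc2)[n:6][n:9]1`, one bond has to be made, C5-O3, and the drawn structures show no bond that breaks outright. Look at the left side. The chain runs from C2 through N9 and N6 to C5: C2 carries the ethyl group and a double bond to O3, N9 bears the formal negative charge, N6 bears the formal positive charge, and C5 carries the phenyl group. Now look at the right side. C2-O3 drops to a single bond, and N9-C2 rises to a double bond. C5-N6, drawn triple on the left, stands as a ring bond on the right. The product has a five-membered ring. The step drawn here, read from left to right, is a ring closure of an N-acyl nitrile imine to a 1,3,4-oxadiazole.

What is open? How high is the barrier of this closure? And when you quote that barrier, what stands behind the number: which method for the energies, and what surrounds the molecule? You need a common footing before any energy makes sense. For this discussion, the level is ωB97M-V/def2-TZVP//B3LYP-D3(BJ)/def2-SVP in the gas phase and the energies are given in electronic energy, unless something else is named; a barrier is counted from the reactant at its lowest located minimum.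

The saddle point on the way to the new C5-O3 bond stands at a barrier in electronic energy above the reactant at its lowest located minimum at ωB97M-V/def2-TZVP//B3LYP-D3(BJ)/def2-SVP in the gas phase that comes to 4.9 kcal/mol. Is that the one true barrier of this step? Take it as one number for this saddle point. Now keep that saddle point and its two minima as they are, and change the method for the energies. Same structures, four methods, and you can read the results side by side. The barrier in electronic energy above the reactant at its lowest located minimum in the gas phase, always with the saddle point and the minima on both sides as optimised at B3LYP-D3(BJ)/def2-SVP, comes to 6.5 kcal/mol at B3LYP-D3(BJ)/def2-SVP, 7.6 kcal/mol at M06-2X/6-311+G(d,p), 7.0 kcal/mol at PBE0-D3(BJ)/def2-SVP and 4.9 kcal/mol at ωB97M-V/def2-TZVP.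

Now compare the entries with the method that optimised the geometries. What does the first comparison show? Set against B3LYP-D3(BJ)/def2-SVP, M06-2X/6-311+G(d,p)//B3LYP-D3(BJ)/def2-SVP raises the barrier, counted from the reactant at its lowest located minimum, by 1.1 kcal/mol, both in electronic energy in the gas phase. And the next one? Set against B3LYP-D3(BJ)/def2-SVP, PBE0-D3(BJ)/def2-SVP//B3LYP-D3(BJ)/def2-SVP moves the barrier, counted from the reactant at its lowest located minimum, by 0.5 kcal/mol, which counts as about the same, both in electronic energy in the gas phase.

What happens when you put a continuum around the molecule? Going from the gas phase to a conductor-like polarizable continuum model of acetonitrile at B3LYP-D3(BJ)/def2-SVP, in electronic energy, raises the barrier, counted from the reactant at its lowest located minimum, by 1.2 kcal/mol. With the second model of that solvent, going from the gas phase to the SMD (solvation model based on density) continuum model of acetonitrile at B3LYP-D3(BJ)/def2-SVP, in electronic energy, raises the barrier, counted from the reactant at its lowest located minimum, by 1.4 kcal/mol. Now turn to the other solvent. Going from the gas phase to a conductor-like polarizable continuum model of toluene at B3LYP-D3(BJ)/def2-SVP, in electronic energy, moves the barrier, counted from the reactant at its lowest located minimum, by 0.7 kcal/mol, which counts as about the same. With its second model, going from the gas phase to the SMD (solvation model based on density) continuum model of toluene at B3LYP-D3(BJ)/def2-SVP, in electronic energy, raises the barrier, counted from the reactant at its lowest located minimum, by 1.3 kcal/mol.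

And where does the step lead? The step has a reaction energy in electronic energy between the minima at the two ends of the path at ωB97M-V/def2-TZVP//B3LYP-D3(BJ)/def2-SVP in the gas phase that comes to -41.4 kcal/mol. The path shows a reaction energy in electronic energy between the minima at the two ends of the path at B3LYP-D3(BJ)/def2-SVP in the gas phase that comes to -32.1 kcal/mol.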